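`CC(=O)/[CH:2]=[N+:1](/C)[O-:5].c1cc([C:7]#[CH:9])co1`

The ring in which the bonds change holds five atoms: C2, N1 and O5 of `CC(=O)/[CH:2]=[N+:1](/C)[O-:5]`, and C7 and C9 of `c1cc([C:7]#[CH:9])co1`. C2 carries an acetyl group and one hydrogen, N1 a methyl group and a formal positive charge, O5 a formal negative charge. C7 and C9 are joined by a triple bond; C7 bears the furan ring, C9 a hydrogen.

C2 and O5 stand at the two ends of the three-atom unit, and each takes a new bond to one carbon of the triple bond. That allows two pairings. On the substituted carbon at carbon path the ring closes as `CC(=O)/[CH:2]=[N+:1](/C)[O-:5].c1cc([C:7]#[CH:9])co1>>CC(=O)[C@H:2]1[N:1](C)[O:5][CH:9]=[C:7]1c1ccoc1`. Here C2-C7 forms and O5-C9 forms, and the furan ring ends up on the ring carbon bonded to C2. On the substituted carbon at oxygen path the ring closes as `CC(=O)/[CH:2]=[N+:1](/C)[O-:5].c1cc([C:7]#[CH:9])co1>>CC(=O)[C@H:2]1[N:1](C)[O:5][C:7](c2ccoc2)=[CH:9]1`. Here C2-C9 forms and O5-C7 forms, and the furan ring ends up on the ring carbon bonded to O5. On each path C2-N1 drops to a single bond, and the triple bond between C7 and C9 becomes a double bond. N1 and O5 remain bonded in both drawn products.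

Two questions are open. Which pairing has the lower barrier? And in what do the two transition states differ?

What do the two transition states share? On each path the reacting atoms form a ring of five atoms, and the arrangement at the acetyl group is s-trans: the oxygen of the carbonyl group lies on the side of its bond to C2 away from the double bond C2-N1. Charges are IAO charges and bond orders are Wiberg bond orders in the IAO basis, at B3LYP-D3(BJ)/def2-SVP. On that footing, the transition state is early in both paths. The two paths are about the same in the mean share of their change in bond order that the two forming bonds have made and the charge on C2, all at the transition state.

How do the two new bonds share the work on the substituted carbon at carbon path? In the calculation, at the transition state of the substituted carbon at carbon path, O5-C9 and C2-C7 are about equally far along. Where does the charge sit on the two carbons of the old triple bond? At that transition state the calculation places C7 with a charge of -0.08 e at the transition state of the substituted carbon at carbon path and C9 with a charge of -0.15 e. Turning to the substituted carbon at oxygen path, the same two atoms show C7 with a charge of 0.02 e at the transition state of the substituted carbon at oxygen path and C9 with a charge of -0.26 e.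

How high are the two barriers? The setting, unless another is named: electronic energy, ωB97M-V/def2-TZVP//B3LYP-D3(BJ)/def2-SVP, the gas phase, with a barrier measured from the separated molecules. In the calculation, going from the substituted carbon at oxygen path to the substituted carbon at carbon path raises the barrier in electronic energy above the separated molecules at ωB97M-V/def2-TZVP//B3LYP-D3(BJ)/def2-SVP in the gas phase by 2.2 kcal/mol, from 10.1 kcal/mol to 12.3 kcal/mol. Set side by side, the substituted carbon at oxygen path is favoured over the substituted carbon at carbon path, of the paths computed. A second pair of barriers comes from the geometry calculation: the barrier in electronic energy above the separated molecules at B3LYP-D3(BJ)/def2-SVP in the gas phase on the substituted carbon at carbon path, 7.6 kcal/mol, is higher than that on the substituted carbon at oxygen path, 6.4 kcal/mol. And the energy of the whole reaction on each path? Here the reaction energy in electronic energy between the separate, relaxed molecules of the two sides at ωB97M-V/def2-TZVP//B3LYP-D3(BJ)/def2-SVP in the gas phase on the substituted carbon at oxygen path, -51.7 kcal/mol, is lower than that on the substituted carbon at carbon path, -50.5 kcal/mol.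

Now the two transition states side by side. How evenly do the two new bonds form on each path? Computed for both, the synchronicity at the transition state of the substituted carbon at carbon path, 0.95, is larger than that at the transition state of the substituted carbon at oxygen path, 0.88. O5 takes a new bond on both paths, to a different carbon on each. At these two structures, the charge on O5 at the transition state of the substituted carbon at carbon path, -0.39 e, is more positive than that at the transition state of the substituted carbon at oxygen path, -0.43 e. Does the charge on O5 at the transition state go along with the barrier in this pair?

In this pair the lower barrier in electronic energy above the separated molecules at ωB97M-V/def2-TZVP//B3LYP-D3(BJ)/def2-SVP in the gas phase goes with the more negative charge on O5 at the transition state.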